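Put yourself in the forecaster's chair. What could it see? It had the structures, the bonds that change, and the question. What could it not see? It saw no energy, no length and no other number from the calculation. Here is the drawing you share with it: `CC1(C)CN(NC(=O)c2cccc(F)c2)[c:1]2c(cc[c:3](Br)[cH:2]2)S1.[CH3:8]>>CC1(C)CN(NC(=O)c2cccc(F)c2)[C:1]2C(=CC=[C:3](Br)[C@H:2]2[CH3:8])S1`

As drawn, the step is an addition of a small carbon radical to a carbon of a six-membered aromatic ring.

The methyl radical, C8, bonds to C2, a ring carbon that carries hydrogen. C2 sits between C1, which carries the ring nitrogen, and C3, which carries the bromine. In the drawn product, C1-C2 and C2-C3 are single bonds. So how high is the barrier, and how long is the new bond at the transition state?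

The forecaster reasoned that the step would trade the aromatic ring for a new carbon-carbon sigma bond, and it expected a net release of energy with an early transition state. Where should the unpaired electron go? The forecaster reasoned that it would spread over C1, C3 and the carbon para to C2. It argued that the nitrogen and the sulfur should stabilise this radical, probably mistakenly for the sulfur, whose carbon is meta to C2 and carries little of the spin, and it thought the bromine would add a little. It expected an early transition state to feel only part of that help. What about the groups beside C2? The forecaster judged their penalty to be small for so small a radical. It then reasoned that two species combining into one should add a free-energy cost on top of the electronic barrier. The forecaster pictured a long C2-C8 distance at the transition state, with the methyl group only slightly pyramidalised and C2 only beginning to pucker.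

Now turn to the calculation.

Barriers are measured from the separated molecules and given as gas-phase free energy (298 K, 1 atm, low modes after Grimme), where nothing else is named.

Geometries and energies were computed with OrbMol v2, a neural network potential.

How do the two sides of the step compare? The calculation puts them at a reaction energy of -7.6 kcal/mol between the separate, relaxed molecules of the two sides. And how high is the climb? The step has a 16.3 kcal/mol barrier, and the blind forecast of 17.0 kcal/mol for the barrier proved 0.7 kcal/mol too high. Only one starting conformer was followed.

Now look at the ring bonds around C2. The optimised structures show C1-C2 at 1.40 Å at the reactant end of the path and C2-C3 at 1.38 Å at the reactant end of the path. Then come C1-C2 at 1.51 Å at the product end of the path and C2-C3 at 1.50 Å at the product end of the path, with C2-C8 at 1.55 Å at the product end of the path beside them. You also have C1-C2 at 1.42 Å at the transition state and C2-C3 at 1.40 Å at the transition state. And the new bond at the saddle point? The computed geometry has C2-C8 at 2.20 Å at the transition state, and the forecast of 2.29 Å for C2-C8 proved 0.09 Å too long. The potential's training target was ωB97M-V/def2-TZVPD, which it reproduces approximately. A fit to DFT on like steps raised the energy of the separated reactants by four tenths of a kcal/mol.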